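`O=[C:2]([N:6]=[N+:9]=[N-:5])[c:1]1cc(F)cc(F)c1`

Only one place changes across these ten reactions: the group on C2, the carbonyl carbon of an acyl azide. Tried there are 3,5-difluorophenyl, 3-furyl, 4-(trifluoromethyl)phenyl, 4-(dimethylamino)phenyl, 3-chlorophenyl, 2-chlorophenyl, 4-pyridyl, 3-cyanophenyl, 2-methoxyphenyl and 3-fluorophenyl. I like to see one drawn out with its atoms numbered, and the 3,5-difluorophenyl member will do: `O=[C:2]([N:6]=[N+:9]=[N-:5])[c:1]1cc(F)cc(F)c1>>[N:5]#[N:9].O=[C:2]=[N:6][c:1]1cc(F)cc(F)c1`.

Every member makes the same change. The azide chain on C2 runs N6, N9, N5, and the ring is joined to C2 through C1. C1-N6 forms, C1-C2 breaks and N6-N9 breaks in the same step. C2-N6 rises to a double bond, and N5-N9 to a triple bond. N9 and N5 leave as a molecule of nitrogen, and what stays behind is the isocyanate, here `O=C=Nc1cc(F)cc(F)c1`.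

What differs is the ring, while the chain C2, N6, N9, N5 is drawn the same in all ten. Eight members carry a six-membered carbon ring, the 4-pyridyl member a six-membered ring holding one nitrogen, and the 3-furyl member a five-membered ring holding one oxygen. Now sort them by where the extra group or atom stands relative to C1. In the 2-chlorophenyl and 2-methoxyphenyl members the group stands on the ring atom right next to C1. In the 3-fluorophenyl, 3-chlorophenyl and 3-cyanophenyl members it stands one ring atom beyond that, and the 3,5-difluorophenyl member has a fluorine in both such places. In the 4-(trifluoromethyl)phenyl and 4-(dimethylamino)phenyl members the group stands opposite C1, and the ring nitrogen of the 4-pyridyl member holds that same place. The oxygen of the 3-furyl member is two bonds from C1.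

How high is the climb for this change? Does a group right beside C1 alter it? Do groups further round the ring alter it at all?

Now for energies. Unless something else is named, an energy here is an electronic energy at ωB97M-V/def2-TZVP on geometries from B3LYP-D3(BJ)/def2-SVP in the gas phase, and a barrier is counted from the reactant at its lowest located minimum. Start with the pair that has a group next to C1: the lowest barriers in electronic energy above the reactant at its lowest located minimum at ωB97M-V/def2-TZVP//B3LYP-D3(BJ)/def2-SVP in the gas phase in the series are about the same: 27.0 kcal/mol for the 2-chlorophenyl member and 27.3 kcal/mol for the 2-methoxyphenyl member. Among the others, the barrier in electronic energy above the reactant at its lowest located minimum at ωB97M-V/def2-TZVP//B3LYP-D3(BJ)/def2-SVP in the gas phase for the 3,5-difluorophenyl member, 32.0 kcal/mol, and that for the 3-furyl member, 31.3 kcal/mol, are about the same. Opposite C1, the barrier in electronic energy above the reactant at its lowest located minimum at ωB97M-V/def2-TZVP//B3LYP-D3(BJ)/def2-SVP in the gas phase for the 4-(trifluoromethyl)phenyl member, 31.8 kcal/mol, and that for the 4-(dimethylamino)phenyl member, 32.7 kcal/mol, are about the same. The ring nitrogen and the cyano group go side by side as well: the barrier in electronic energy above the reactant at its lowest located minimum at ωB97M-V/def2-TZVP//B3LYP-D3(BJ)/def2-SVP in the gas phase for the 4-pyridyl member, 31.7 kcal/mol, and that for the 3-cyanophenyl member, 31.9 kcal/mol, are about the same. That leaves two rings with a single halogen, and the calculation has a barrier for the 3-chlorophenyl member of 32.0 kcal/mol in electronic energy above the reactant at its lowest located minimum at ωB97M-V/def2-TZVP//B3LYP-D3(BJ)/def2-SVP in the gas phase. The fluorine case comes in at a barrier for the 3-fluorophenyl member of 31.9 kcal/mol in electronic energy above the reactant at its lowest located minimum at ωB97M-V/def2-TZVP//B3LYP-D3(BJ)/def2-SVP in the gas phase. Over the ten members the spread is a range of 5.7 kcal/mol between the lowest and the highest value of the barrier in electronic energy above the reactant at its lowest located minimum at ωB97M-V/def2-TZVP//B3LYP-D3(BJ)/def2-SVP in the gas phase in the series.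

Next, the structure at the top of the climb. The bond orders are of Wiberg's kind, in the IAO basis and the charges are IAO charges, at B3LYP-D3(BJ)/def2-SVP. Where on the path does that structure sit? The transition state is early in all ten members. Which of the three bonds has moved the most? Take the 2-chlorophenyl member: the optimised structure has C1-N6 at 2.10 Å and C1-C2 at 1.56 Å and N6-N9 at 1.77 Å at the transition state of the 2-chlorophenyl member. At the transition state of the 2-chlorophenyl member, C1-N6 is less advanced than N6-N9, and at the transition state of the 2-chlorophenyl member, C1-C2 is less advanced than N6-N9. As for the two bonds at C1, at the transition state of the 2-chlorophenyl member, C1-C2 and C1-N6 are about equally far along. Move the chlorine one ring atom round and the 3-chlorophenyl member has C1-N6 at 2.12 Å and C1-C2 at 1.56 Å and N6-N9 at 1.77 Å at the transition state of the 3-chlorophenyl member. The five-membered ring of the 3-furyl member gives C1-N6 at 2.10 Å and C1-C2 at 1.53 Å and N6-N9 at 1.81 Å at the transition state of the 3-furyl member. In that member, C1-C2 and C1-N6 are about equally far along at the transition state of the 3-furyl member. The 4-(dimethylamino)phenyl member has C1-N6 at 2.12 Å and C1-C2 at 1.54 Å and N6-N9 at 1.74 Å at the transition state of the 4-(dimethylamino)phenyl member.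

One quantity remains: the energy of the whole change, from the azide to the two product molecules. In rising order of the reaction energy in electronic energy between the separate, relaxed molecules of the two sides at ωB97M-V/def2-TZVP//B3LYP-D3(BJ)/def2-SVP in the gas phase: the 2-chlorophenyl member, -59.1 kcal/mol, and the 2-methoxyphenyl member, -59.0 kcal/mol, about the same; the 4-pyridyl member, -54.9 kcal/mol; the 4-(trifluoromethyl)phenyl member, -53.7 kcal/mol, and the 3,5-difluorophenyl member, -53.4 kcal/mol, and the 3-fluorophenyl member, -53.3 kcal/mol, and the 3-chlorophenyl member, -53.1 kcal/mol, and the 3-cyanophenyl member, -53.0 kcal/mol, about the same; the 4-(dimethylamino)phenyl member, -49.7 kcal/mol, and the 3-furyl member, -49.6 kcal/mol, about the same. Does the reaction energy go along with the barrier here? Among the ten members, in every pair that differs in both, the lower barrier in electronic energy above the reactant at its lowest located minimum at ωB97M-V/def2-TZVP//B3LYP-D3(BJ)/def2-SVP in the gas phase goes with the lower reaction energy between the separate, relaxed molecules of the two sides; in one further pair the barrier differs though the reaction energy does not.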